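Start with what is drawn: `CC(C)(C)[C@@H:2]1[CH2:7][C:5](=O)[O:9]1`. You are looking at a lactone with a ring of four atoms. C2 bears the tert-butyl group and is bonded to the ring oxygen O9. Beside C2 sits C7, a methylene group. C7 is joined to C5, the carbonyl carbon, and C5 closes the ring through O9.

How can such a ring come apart? You can cut it across in two ways, and each cut leaves two fragments that hold two ring atoms each. On the loss of carbon dioxide path, C7-C5 and C2-O9 break. C7-C2 rises to a double bond, and O9-C5 rises to a double bond. You can write it as `CC(C)(C)[C@@H:2]1[CH2:7][C:5](=O)[O:9]1>>CC(C)(C)[CH:2]=[CH2:7].O=[C:5]=[O:9]`, and you are left with `[CH2:7]=[CH:2]C(C)(C)C` and `O=[C:5]=[O:9]`. On the loss of a ketene path, C7-C2 and O9-C5 break. C7-C5 rises to a double bond, and C2-O9 rises to a double bond. Here you write `CC(C)(C)[C@@H:2]1[CH2:7][C:5](=O)[O:9]1>>CC(C)(C)[CH:2]=[O:9].O=[C:5]=[CH2:7]`, which leaves `CC(C)(C)C=O` and `C=C=O`. Do the two paths share a broken bond? They share none: each breaks the two ring bonds that the other keeps.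

What would you expect from the structures alone? The forecaster reasoned that the C2-O9 bond would stretch with help from the alkyl neighbour on C2, and it reasoned that the ester carbonyl would carry the negative charge growing on O9. The forecaster judged that the ketene path would have to break an acyl bond strengthened by its carbonyl, and it expected no comparable polar help for C7-C2. The forecaster argued that carbon dioxide and an alkene would be the more stable pair of products, and it thought that a transition state would inherit the driving force of its products. The forecaster expected that the loss of carbon dioxide path would have the lower barrier, and it guessed a size for the gap.

Now the energies. The level is ωB97M-V/def2-TZVP//B3LYP-D3(BJ)/def2-SVP in the gas phase and the energies are given in electronic energy, unless something else is named; a barrier is counted from the reactant at its lowest located minimum. The blind forecast that the loss of carbon dioxide path would have the lower barrier holds: the barrier in electronic energy above the reactant at its lowest located minimum at ωB97M-V/def2-TZVP//B3LYP-D3(BJ)/def2-SVP in the gas phase on the loss of a ketene path, 56.5 kcal/mol, is higher than that on the loss of carbon dioxide path, 40.8 kcal/mol. As for the size of the gap, the blind forecast of 14.0 kcal/mol for the gap by which the loss of carbon dioxide path would lie below the other, both barriers taken in electronic energy above the reactant at its lowest located minimum at ωB97M-V/def2-TZVP//B3LYP-D3(BJ)/def2-SVP in the gas phase, came out 1.7 kcal/mol too small, which counts as a hit.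

What do the two transition states look like? Take the loss of carbon dioxide path. The optimised structure has C7-C5 at 1.78 Å and C2-O9 at 2.17 Å at the transition state of the loss of carbon dioxide path. How far have these two bonds come? Bond orders are Wiberg bond orders in the IAO basis, at B3LYP-D3(BJ)/def2-SVP. C7-C5 has covered 40% of the way to its product bond order at the transition state of the loss of carbon dioxide path, and C2-O9 has covered 78% of the way to its product bond order. C2-O9 is further along than C7-C5 at the transition state of the loss of carbon dioxide path.

Now turn to the loss of a ketene path. Its saddle point has C7-C2 at 2.31 Å and O9-C5 at 1.70 Å at the transition state of the loss of a ketene path. C7-C2 has covered 65% of the way to its product bond order, and O9-C5 has covered 52% of the way to its product bond order. Where does each saddle point stand between reactant and products? The transition state is central in both paths.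

Set the two paths side by side. The loss of carbon dioxide path is favoured over the loss of a ketene path, of the paths computed. In the calculation, the barrier in electronic energy above the reactant at its lowest located minimum at ωB97M-V/def2-TZVP//B3LYP-D3(BJ)/def2-SVP in the gas phase of the loss of carbon dioxide path lies 15.7 kcal/mol below that of the loss of a ketene path.

And what of the separated products at the end of each path? The reaction energy in electronic energy between the separate, relaxed molecules of the two sides at ωB97M-V/def2-TZVP//B3LYP-D3(BJ)/def2-SVP in the gas phase on the loss of carbon dioxide path, -5.7 kcal/mol, is lower than that on the loss of a ketene path, 31.7 kcal/mol.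

One last pair of barriers is there for you to set beside the pair you have seen. The barrier in electronic energy above the reactant at its lowest located minimum at B3LYP-D3(BJ)/def2-SVP in the gas phase on the loss of carbon dioxide path, 36.3 kcal/mol, is lower than that on the loss of a ketene path, 52.4 kcal/mol.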